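`CCO[C:8](=[CH2:9])[N-:7][N+:5]#[C:3]c1ccccc1>>CCO[C:8]1=[N:7][N:5]=[C:3](c2ccccc2)[CH2:9]1`

`FC(F)[C:8](=[CH2:9])[N-:7][N+:5]#[C:3]c1ccccc1>>FC(F)[C:8]1=[N:7][N:5]=[C:3](c2ccccc2)[CH2:9]1`

The two reactions drawn here belong to one class: read from left to right, each is a 1,5-electrocyclisation of an N-vinyl nitrile imine.

The single change between the two structures is the group on C8: an ethoxy group, bound through oxygen, in the ethoxy member, and a difluoromethyl group, bound through carbon, in the difluoromethyl member. Each reactant holds an open chain of five atoms. The methylene end C9 is doubly bonded to C8, and C8 is singly bonded to N7, which carries a formal negative charge. N7 is singly bonded to N5, which carries a formal positive charge, and N5 is triply bonded to C3, which bears a phenyl group. In both reactions C3-C9 forms, joining the two ends of the chain, and no bond breaks as drawn. In the same step C8-C9 drops to a single bond, N7-C8 rises to a double bond, and C3-N5 is drawn triple in the reactant and double in the product. The varied group stands on C8, which keeps its three neighbours, and it sits next to C9, one end of the new bond. Each product is neutral as drawn and holds a five-membered ring with two adjacent nitrogen atoms and two carbon-nitrogen double bonds. The phenyl group and the varied group stand on the two ring carbons bonded to nitrogen, and a methylene unit links those carbons.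

For either member a barrier is the height above the reactant at its lowest located minimum; one set of geometries, from B3LYP-D3(BJ)/def2-SVP, serves both kinds of energy, and the harmonic frequencies come from there too; which barrier is the lower is said only for gaps over 1.0 kcal/mol; every barrier below is computed at B3LYP-D3(BJ)/def2-SVP in the gas phase; a zero-point-corrected energy holds the electronic energy and the zero-point energy of the harmonic vibrations.

For the ethoxy member the barrier in electronic energy is 13.5 kcal/mol, for the difluoromethyl member it is 18.2 kcal/mol: the two lie 4.7 kcal/mol apart, and the ethoxy member has the lower barrier.

The ethoxy member comes to a barrier of 13.1 kcal/mol in the zero-point-corrected energy, the difluoromethyl member to one of 17.6 kcal/mol: the two lie 4.5 kcal/mol apart, and the ethoxy member has the lower barrier.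

With the change of the kind of energy the ethoxy member's barrier moves by -0.4 kcal/mol and the difluoromethyl member's by -0.6 kcal/mol; the difluoromethyl member's barrier less the ethoxy member's makes a gap of +4.7 kcal/mol before the change and of +4.5 kcal/mol after, a move of 0.2 kcal/mol.

Over 86 counted pairs, made of 59 reactions of this class, a gap moves by 0.1 kcal/mol in the median where a barrier moves by 0.6 kcal/mol (sizes alone), and by 0.1 kcal/mol or less in eight pairs of ten; counted over the 41 pairs whose gap is called in electronic energy: the same order in the zero-point-corrected energy in 36, the other order in none, too close to call in 5; the count holds this pair too.

For a further pair of this class, the estimate of the gap in the zero-point-corrected energy is the gap in electronic energy, to within 0.1 kcal/mol in eight cases of ten; a barrier by itself moves by 0.6 kcal/mol in the median, at least twice as far as a gap (0.1 kcal/mol); these numbers leave aside how near the harmonic treatment comes to the truth.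

This pair's own move of the gap, 0.2 kcal/mol, lies beyond the 0.1 kcal/mol of eight in ten; the order of the two holds, with the ethoxy member the lower in electronic energy as in the zero-point-corrected energy.

How often such an estimate holds was counted on some computed cases of the class; for further cases it may hold less often.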